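When people quote "the barrier" of a reaction, which number do they actually mean?

Let us take one reaction and follow it from the drawing, `C/[N+:6]([CH2-:4])=[CH:1]/[C:8](C)=O.COCC[C:9]#[CH:7]>>COCC[C:9]1=[CH:7][CH2:4][N:6](C)[C@H:1]1[C:8](C)=O`. In the molecule with the two formal charges, C1 carries a hydrogen and an acetyl group, attached through C8, and it is doubly bonded to N6. N6 has the positive formal charge and a methyl group, and C4 is a methylene end with the negative formal charge. In the alkyne, C7 is the terminal carbon with its hydrogen, and C9 carries a chain that ends in a methoxy group.

Two bonds must form, C1-C9 and C4-C7. In the product, C9 and C7 remain joined by a double bond, and the C1-N6 double bond has become a single bond. The product holds a five-membered ring. As drawn, from left to right, this step is a 1,3-dipolar cycloaddition of an azomethine ylide to an alkyne. The saddle point we shall discuss has the acetyl carbonyl group s-cis to the reacting C1-N6 double bond.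

Now for your question. How high does this one saddle point stand above the two separated molecules? Does that height change with the kind of energy we count, and by how much? And where does the step end?

Here the level is ωB97M-V/def2-TZVP//B3LYP-D3(BJ)/def2-SVP in the gas phase, energies are told in electronic energy and a barrier is measured from the separated molecules, save where something else is named. Counted in this way, the step has a barrier that comes to 7.9 kcal/mol in electronic energy above the separated molecules at ωB97M-V/def2-TZVP//B3LYP-D3(BJ)/def2-SVP in the gas phase.

Now we go through the other kinds of energy, one at a time. Take the zero-point energy next, and the step shows a barrier that comes to 9.5 kcal/mol in electronic energy with zero-point energy above the separated molecules at ωB97M-V/def2-TZVP//B3LYP-D3(BJ)/def2-SVP in the gas phase.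

The enthalpy of activation is the heat content of the saddle point minus that of the separated molecules, with the vibrational and thermal energy of each counted in. For this step the calculation finds a barrier that comes to 8.8 kcal/mol in enthalpy above the separated molecules at ωB97M-V/def2-TZVP//B3LYP-D3(BJ)/def2-SVP in the gas phase.

Free energy comes next, and the harmonic treatment of the vibrations brings a barrier that comes to 23.3 kcal/mol in free energy (harmonic, 1 atm) above the separated molecules at ωB97M-V/def2-TZVP//B3LYP-D3(BJ)/def2-SVP in the gas phase. Low modes treated after Grimme bring a barrier that comes to 23.6 kcal/mol in free energy (low modes after Grimme, 1 atm) above the separated molecules at ωB97M-V/def2-TZVP//B3LYP-D3(BJ)/def2-SVP in the gas phase.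

Then the standard state changes. With harmonic vibrations, the step has a barrier that comes to 21.4 kcal/mol in free energy (harmonic, 1 M) above the separated molecules at ωB97M-V/def2-TZVP//B3LYP-D3(BJ)/def2-SVP in the gas phase. With the low modes after Grimme, it has a barrier that comes to 21.8 kcal/mol in free energy (low modes after Grimme, 1 M) above the separated molecules at ωB97M-V/def2-TZVP//B3LYP-D3(BJ)/def2-SVP in the gas phase.

Every one of these numbers belongs to the same saddle point. Where does the step lead?

The step has a -61.0 kcal/mol reaction energy in electronic energy between the minima at the two ends of the path at B3LYP-D3(BJ)/def2-SVP in the gas phase. The path ends with a -66.8 kcal/mol reaction energy in electronic energy between the minima at the two ends of the path at ωB97M-V/def2-TZVP//B3LYP-D3(BJ)/def2-SVP in the gas phase.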